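Look first at the groups in `C=C/[CH:3]=[N+:5](/C)[O-:7].C[C:6]#[C:1]C1CCC1>>C=C[C@@H:3]1[N:5](C)[O:7][C:6](C)=[C:1]1C1CCC1`. C3 carries a vinyl group and one hydrogen, N5 carries a methyl group, and O7 sits on N5 with the negative charge. On the alkyne, C6 bears a methyl group and C1 bears a cyclobutyl group. As drawn, from left to right, this step is a 1,3-dipolar cycloaddition of a nitrone to an alkyne. Two bonds form, C3-C1 and O7-C6. The product has a five-membered ring made of C3, N5, O7, C6 and C1. C3-N5 drops to a single bond, and the triple bond C1-C6 is a double bond in that ring. The vinyl group stays on C3, and the formal charges on N5 and O7 are gone in the product as drawn.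

The calculation locates a saddle point for this step, and there the reacting atoms form a ring of five atoms. That saddle point and the minima on both sides were optimised at B3LYP-D3(BJ)/def2-SVP in the gas phase. Every other level here is a single point on those geometries. How high is the barrier at the level that found the saddle point? And what does each single point make of the same structures, for the barrier and for the energy of the whole step?

One convention applies from here on: unless something else is named, an energy here is an electronic energy at B3LYP-D3(BJ)/def2-SVP in the gas phase and a barrier is counted from the separated molecules. The geometry's own level gives an 11.1 kcal/mol barrier in electronic energy above the separated molecules at B3LYP-D3(BJ)/def2-SVP in the gas phase. For the whole step, the same level gives a -41.7 kcal/mol reaction energy in electronic energy between the separate, relaxed molecules of the two sides at B3LYP-D3(BJ)/def2-SVP in the gas phase.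

Start the single points with M06-2X/6-311+G(d,p). What does this level make of the climb? Its single points give a 15.0 kcal/mol barrier in electronic energy above the separated molecules at M06-2X/6-311+G(d,p)//B3LYP-D3(BJ)/def2-SVP in the gas phase. For the whole step they give a -42.7 kcal/mol reaction energy in electronic energy between the separate, relaxed molecules of the two sides at M06-2X/6-311+G(d,p)//B3LYP-D3(BJ)/def2-SVP in the gas phase. In electronic energy in the gas phase, the change from B3LYP-D3(BJ)/def2-SVP to M06-2X/6-311+G(d,p)//B3LYP-D3(BJ)/def2-SVP raises the barrier, counted from the separated molecules, by 3.9 kcal/mol.

Two levels with the same basis set remain, ωB97M-V/def2-TZVP and ωB97X-D/def2-TZVP. Take them in that order. The first of the pair gives a 14.8 kcal/mol barrier in electronic energy above the separated molecules at ωB97M-V/def2-TZVP//B3LYP-D3(BJ)/def2-SVP in the gas phase. The whole step comes to a -45.0 kcal/mol reaction energy in electronic energy between the separate, relaxed molecules of the two sides at ωB97M-V/def2-TZVP//B3LYP-D3(BJ)/def2-SVP in the gas phase. In electronic energy in the gas phase, the change from B3LYP-D3(BJ)/def2-SVP to ωB97M-V/def2-TZVP//B3LYP-D3(BJ)/def2-SVP raises the barrier, counted from the separated molecules, by 3.7 kcal/mol.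

The last single point gives an 18.0 kcal/mol barrier in electronic energy above the separated molecules at ωB97X-D/def2-TZVP//B3LYP-D3(BJ)/def2-SVP in the gas phase. The whole step here comes to a -42.0 kcal/mol reaction energy in electronic energy between the separate, relaxed molecules of the two sides at ωB97X-D/def2-TZVP//B3LYP-D3(BJ)/def2-SVP in the gas phase. In electronic energy in the gas phase, the change from B3LYP-D3(BJ)/def2-SVP to ωB97X-D/def2-TZVP//B3LYP-D3(BJ)/def2-SVP raises the barrier, counted from the separated molecules, by 6.9 kcal/mol.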